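`O=[C:5]=[N:6]C(O)O.C=[CH2:1]`

Which bonds have to be made and broken between C5, N6, C1 and H1? Here is the reaction as drawn: `O=[C:5]=[N:6]C(O)O.C=[CH2:1]>>C=[CH:1][C:5](=O)[NH:6]C(O)O`. A class here gathers steps in which the same bonds change; in this step a carbon-carbon bond forms, a hydrogen-nitrogen bond forms, a carbon-hydrogen bond breaks and a carbon-nitrogen double bond becomes a single bond; its fellow members are steps that start from two molecules, from a public data set, recomputed here. The class takes in which changing bonds share an atom and leaves out all else in a structure; in size the members go up to 10 non-hydrogen atoms.

Take the molecules one at a time, and start on the left of the arrow. What is `O=[C:5]=[N:6]C(O)O`? It is an isocyanate. You can see that C5 stands between an oxygen and N6, with a double bond to each of them. Beyond C5, N6 carries one more carbon, and that carbon bears two hydroxyl groups and a hydrogen. And the partner, `C=[CH2:1]`? That is ethylene: two carbons joined by a double bond, each with two hydrogens. C1 is one of those carbons, and H1 is one of the hydrogens on it.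

Now count the changes. Two bonds form and one breaks. C1-H1 breaks, and H1 goes over to N6, where N6-H1 forms. C1 is joined to C5 by the new bond C5-C1, and N6-C5 drops to a single bond. What do the reacting atoms make at the transition state? There C1, H1, N6 and C5 form a ring of four atoms. What is new in the product, `C=[CH:1][C:5](=O)[NH:6]C(O)O`? You now have an amide: C5 bears C1, which makes a vinyl group on that carbon, and N6 bears the former H1.

Gas phase, electronic energies, barriers from the separated molecules; the geometries come from B3LYP-D3(BJ)/def2-SVP. +4.5 kcal/mol: by so much this step's barrier moves from B3LYP-D3(BJ)/def2-SVP, 55.8 kcal/mol, to ωB97M-V/def2-TZVP, 60.3 kcal/mol. The 76 steps of its class computed alike show +3.7 kcal/mol in the median for that change, eight of ten between +1.5 kcal/mol and +6.8 kcal/mol: this step lies inside that span. What carries over to a next step computed alike is the barrier at B3LYP-D3(BJ)/def2-SVP plus the class's median, with an allowance of 3.1 kcal/mol, as an estimate of the barrier at ωB97M-V/def2-TZVP: the sum lay that near in eight of ten or more of the steps counted. On this step itself the barrier at B3LYP-D3(BJ)/def2-SVP lies 4.5 kcal/mol from the one at ωB97M-V/def2-TZVP; the median added brings it to 59.5 kcal/mol, 0.8 kcal/mol away: within the allowance. This step belongs to the 76 steps counted.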